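Bonds to make and break, straight off the labelled scheme: `C[C:1]1=[C:6](Oc2ccccc2)[CH2:8][CH:4]=[CH:9][CH2:7]1>>C[c:1]1[c:6](Oc2ccccc2)[cH:8][cH:4][cH:9][cH:7]1.[H][H]`. The step drawn here, read from left to right, is a loss of dihydrogen from a cyclohexa-1,4-diene to an arene. H8-H7 is the one bond that forms, and two bonds break: C8-H8 and C7-H7. Now the reactant, `C[C:1]1=[C:6](Oc2ccccc2)[CH2:8][CH:4]=[CH:9][CH2:7]1`, for my own reference. Ring walk: C1, C6, C8, C4, C9, C7, then back to C1, six carbons in all. The two ring double bonds are C6-C1 and C9-C4. C8 and C7 are the two ring methylene carbons, and they stand across the ring from each other. C8 is joined to C6 and C4, and C7 is joined to C1 and C9, so each methylene carbon sits between the two double bonds. H8 is one of the two hydrogens on C8, and H7 is one of the two on C7. The other hydrogen on each of these carbons stays where it is. C1 carries the methyl group and C6 carries the phenoxy group through its oxygen, so these two substituents are on neighbouring ring atoms. C4 and C9 carry one hydrogen each. The phenyl ring on the oxygen has no bond on the list of changes. Four ring bonds are single as drawn in the reactant: C8-C6, C8-C4, C1-C7 and C7-C9. All four gain double-bond character. C6-C1 and C9-C4 end up as ring bonds of the arene. What is new in `C[c:1]1[cH:7][cH:9][cH:4][cH:8][c:6]1Oc1ccccc1` is the benzene ring, in which C8, C4, C9 and C7 bear one hydrogen each, C1 bears the methyl group and C6 the phenoxy group. H7 and H8 leave as `[H][H]`. Both barriers count from the reactant at its lowest located minimum, at B3LYP-D3(BJ)/def2-SVP in the gas phase, with geometries and harmonic frequencies of that level; in this class one molecule passes through the saddle point. Vibrations keep half a quantum each even at absolute zero: the zero-point energy; its change on the way to the saddle point goes into the barrier. The barrier goes from 48.3 kcal/mol in electronic energy to 43.7 kcal/mol with zero-point energy: by -4.6 kcal/mol. Four in five of 74 counted reactions of the class show a correction from -5.0 kcal/mol to -4.4 kcal/mol, median -4.6 kcal/mol. Among these reactions a correction of -4.6 kcal/mol brought the electronic barrier to the one with zero-point energy, within a margin of 0.4 kcal/mol, in at least four cases in five. 48.3 kcal/mol less 4.6 kcal/mol leaves 43.7 kcal/mol; computed: 43.7 kcal/mol; the gap, 0.0 kcal/mol, lies inside the margin.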